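Bonds to make and break in `CO[C:3](=[O:8])[N-:1][N+:5]#[C:4]c1ccccc1F>>CO[c:3]1[o:8][c:4](-c2ccccc2F)[n:5][n:1]1`: C4-O8 has to be made, and no bond has to be broken outright. The starting material is an open chain, neutral overall, with a formal negative charge on N1 and a formal positive charge on N5. N5 is triple-bonded to C4, and C4 carries a fluorophenyl ring, its fluorine on the ring carbon next to the one bonded to C4. N1 carries an ester carbon, C3, which holds the carbonyl oxygen O8 and a methoxy group. Read along the chain, the atoms run O8, C3, N1, N5, C4, and the two ends of that run are the atoms that have to meet. The carbonyl oxygen O8 attacks C4 and C4-O8 forms, closing the chain on itself. In the same step C3-O8 drops to a single bond, N1-C3 rises to a double bond and C4-N5 drops to a double bond. The product is a neutral ring of five atoms with its formal charges gone. O8, once a carbonyl oxygen, is now a ring oxygen bonded to C3 and C4.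

We have computed 31 reactions of this reaction's class ourselves and counted them into a card (the numbers of one class's reactions, counted together); as drawn, each of them is a ring closure of an N-acyl nitrile imine to a 1,3,4-oxadiazole; all of them start from a nitrile imine with a methoxycarbonyl group on the end nitrogen and a carbon group on the nitrile carbon. A barrier counts from the minimum at the reactant end of the path; all energies are electronic, at ωB97M-V/def2-TZVP//B3LYP-D3(BJ)/def2-SVP in the gas phase. The barriers on the card centre on a median of 7.0 kcal/mol and, for eight of ten, stay between 6.4 kcal/mol and 7.9 kcal/mol. The card's test on itself: each member is left out in turn and given the median of the others; the mean absolute error is 0.6 kcal/mol, and 90% of the estimates lie within two kcal/mol. This reaction's own estimate, made without it, is 7.0 kcal/mol. Calculated, this reaction's barrier is 7.4 kcal/mol. This barrier lies inside the span in which eight of ten of the card's barriers lie. At 0.4 kcal/mol too low, the estimate's miss is smaller than the card's mean error of 0.6 kcal/mol. At the saddle point, in eight of ten of the card's reactions C4-O8 measures between 2.17 Å and 2.24 Å; the card's estimate is 2.23 Å, the calculated length 2.22 Å.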